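`C/[N:4]=[C:2](\c1cccnc1)[N:6]=[N+:7]=[N-:8]`

The bond that has to be made is N4-N8, and the drawn structures mark none that breaks outright: the change consists of one new bond and a shift of bond orders around it. The labelled reaction is `C/[N:4]=[C:2](\c1cccnc1)[N:6]=[N+:7]=[N-:8]>>C[n:4]1[c:2](-c2cccnc2)[n:6][n:7][n:8]1`. The starting material, `C/[N:4]=[C:2](/[N:6]=[N+:7]=[N-:8])c1cccnc1`, has C2 at its centre, and C2 carries three things: a double bond to N4, a pyridine ring, and an azide chain attached through N6. That chain runs from N6 through N7 to N8, with a formal positive charge on N7 and a formal negative charge on the terminal N8. N4 carries a methyl group, its one substituent besides C2. The pyridine ring is joined to C2 through a ring carbon separated from the ring nitrogen by one carbon, and that ring nitrogen is outside the labelled atoms.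

N4-N8 forms between the methylated nitrogen and the terminal nitrogen of the azide, so a ring closes through C2, N6 and N7. In the same step C2-N6, drawn as a single bond in the reactant, gains double-bond character. N4-C2, the double bond of the reactant, drops to a single bond in the alternating drawing of the new ring, and so does N6-N7 of the azide.

Reactant and product are isomers. The product, `C[n:4]1[n:8][n:7][n:6][c:2]1-c1cccnc1`, is a tetrazole, with a five-membered ring of one carbon and four nitrogens, and its drawing carries neutral atoms throughout. Each group stays on the atom that held it in the reactant. The methyl group remains on N4, now a ring nitrogen, and the pyridine ring remains on C2, now the one carbon of the ring. N6, N7 and N8 carry no substituent. The two substituted ring atoms are neighbours, joined by N4-C2.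

As drawn, this reaction is an azide-tetrazole ring closure; a card of that class is counted over 34 such reactions that we have computed ourselves, each with a path that joins its two ends; all of them start from an N-methylimidoyl azide. The level is ωB97M-V/def2-TZVP//B3LYP-D3(BJ)/def2-SVP in the gas phase, the energies are electronic, and a barrier counts from the minimum at the reactant end of the path. The card's barriers have a median of 13.8 kcal/mol; eight of ten lie between 13.6 kcal/mol and 14.0 kcal/mol. With each member left out in turn, the median of the others misses its barrier by 0.2 kcal/mol on the mean and comes within two kcal/mol for 100% of them. For this reaction the estimate, the median of the other members, is 13.8 kcal/mol. Computed for this reaction itself, the barrier is 13.8 kcal/mol. That lies inside the span of the card's middle eight tenths. The estimate came out exactly right, to the tenth; the card's mean error is 0.2 kcal/mol. At the saddle point, for N4-N8 eight of ten of the card's reactions have 2.18 Å to 2.20 Å, the card estimates 2.19 Å, and the calculation gives 2.20 Å. As judged by how far its bonds have changed, the saddle point is early.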